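I start with the groups on the reacting atoms, in the reaction as drawn: `C[CH2:4][OH:9].COC[C:7](c1ccccc1Cl)=[O:3]>>C[CH:4]=[O:9].COC[C@@H:7](c1ccccc1Cl)[OH:3]`. The step drawn here, read from left to right, is an uncatalysed transfer of two hydrogens from an alcohol to a carbonyl group. C7 is the carbonyl carbon. It carries O3, an ortho-chlorophenyl ring and a methoxymethyl group. C4 carries O9, a methyl group and H4. O9 carries H9. I commit to the bookkeeping now. H4 leaves C4 and ends on C7. H9 leaves O9 and ends on O3. So H4-C7 and H9-O3 form, while H4-C4 and O9-H9 break. C4-O9 rises to a double bond. C7-O3 drops to a single bond.

What should that cost? The forecaster reasoned that no metal or acid would organise the transfer. It reasoned that H4 would leave a weakly activated carbon as a hydride and reach a modestly polarised carbonyl. The barrier should therefore be high. Now the sequence. The forecaster argued that a proton would move between two oxygens more easily than a hydride between two carbons. It expected H9-O3 to be largely formed before H4-C4 had stretched much. Now the place of the saddle. The forecaster reasoned that a step close to thermoneutral should have a central transition state. It pictured the hydride midway between the two carbons. And the shape? It expected one concerted passage with no intermediate.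

Time to follow the atoms. Here the level is B3LYP-D3(BJ)/def2-SVP in the gas phase, energies are told in electronic energy and a barrier is measured from the complex of the two partners, save where something else is named. Bond orders are Wiberg bond orders in the IAO basis and charges are IAO charges. I fix on H4-C7 and H9-O3: 26% into the stretch of the path in which the bonds change, the electronic energy at B3LYP-D3(BJ)/def2-SVP in the gas phase stands at 14.4 kcal/mol above the complex of the two partners; H4-C7 is 1.73 Å long (bond order 0.10), H9-O3 is 1.52 Å long (0.14), H4-C4 is 1.12 Å long (0.82), O9-H9 is 0.98 Å long (0.73).

Where does the transition state lie? 49% of the stretch of the path in which the bonds change lies before the transition state. The blind forecast that the transition state would be central holds: at the transition state the four forming and breaking bonds stand, on average, at 50% of their change in bond order; under 40% counts as early and over 60% as late, so it is central; the per cent of the stretch measures something else, the place on the way.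

For the height of that saddle the calculation finds a barrier that comes to 31.9 kcal/mol in electronic energy above the complex of the two partners at ωB97M-V/def2-TZVP//B3LYP-D3(BJ)/def2-SVP in the gas phase. Beside it stands a barrier that comes to 26.5 kcal/mol in electronic energy above the complex of the two partners at B3LYP-D3(BJ)/def2-SVP in the gas phase. The blind forecast of 38.0 kcal/mol for the barrier in electronic energy above the complex of the two partners at B3LYP-D3(BJ)/def2-SVP in the gas phase came out 11.5 kcal/mol too high.

Do the bonds change together or one after the other? Along the path H4-C7 and H9-O3 change together, and along the path H4-C4 and O9-H9 change together. On the sequence, the blind forecast that H9-O3 would change before H4-C4 along the path stays open: the calculation does not settle it. As for the shape of the path, the forecast that the path would run in one stage holds: the path runs in one stage.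

Next I turn to H4-C4 and O9-H9: 94% into the stretch of the path in which the bonds change, the electronic energy at B3LYP-D3(BJ)/def2-SVP in the gas phase stands at 8.7 kcal/mol above the complex of the two partners; H4-C7 is 1.11 Å long (bond order 0.85), H9-O3 is 0.98 Å long (0.76), H4-C4 is 1.83 Å long (0.06), O9-H9 is 1.65 Å long (0.11). The path goes on beyond the point at 94% of that stretch: the energy there is still 11.8 kcal/mol above the minimum at the product end of the path. The calculation gives a reaction energy that comes to -3.1 kcal/mol in electronic energy between the minima at the two ends of the path at B3LYP-D3(BJ)/def2-SVP in the gas phase.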